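Which groups sit on or next to the reacting atoms in `COC(=O)[N-:3][N+:4](C)=[CH2:2].CN(C)[CH:5]=[CH2:7]>>COC(=O)[N:3]1[N:4](C)[CH2:2][C@@H:5](N(C)C)[CH2:7]1`? A methoxycarbonyl group sits on N3, a methyl group sits on N4, and a dimethylamino group sits on C5.

The step drawn here, read from left to right, is a 1,3-dipolar cycloaddition of an azomethine imine to an alkene.

What is each molecule on the left? In `[CH2:2]=[N+:4](C)[N-:3]C(=O)OC`, the methylene carbon C2 is double-bonded to N4, which bears the formal positive charge and is bonded to N3, which bears the formal negative charge. In `[CH2:7]=[CH:5]N(C)C`, C5 and C7 share a double bond; C5 holds one hydrogen and C7 is a terminal methylene carbon.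

What stands on the right? The product `COC(=O)N1C[C@H](N(C)C)CN1C` is a saturated five-membered ring of two neighbouring nitrogens and three carbons, and it bears no formal charge.

Which bonds are new and which are gone? C2-C5 forms, and N3-C7 forms. Two double bonds are gone: C2-N4 drops to a single bond, and C5-C7 drops to a single bond.

What surrounds the reacting atoms on the product side? C5 holds the dimethylamino group, one hydrogen, C2 and C7, and the drawing gives it a defined configuration. N3 holds the methoxycarbonyl group, N4 and C7, while N4 holds the methyl group, N3 and C2.

One set of geometries, optimised at B3LYP-D3(BJ)/def2-SVP, serves both levels; a reaction energy is the difference between the separate, relaxed molecules of the two sides; the comparison is of electronic energies in the gas phase. This step's reaction energy reads -42.5 kcal/mol at B3LYP-D3(BJ)/def2-SVP and -33.5 kcal/mol at B3LYP-D3(BJ)/def2-TZVP: a shift of +9.0 kcal/mol. Among the 238 steps counted for this class, the median shift is +8.8 kcal/mol and eight of ten fall between +8.0 kcal/mol and +10.1 kcal/mol; this step, one of those counted, lies inside that span. For a further step of this class, its reaction energy at B3LYP-D3(BJ)/def2-SVP plus 8.8 kcal/mol stands for the one at B3LYP-D3(BJ)/def2-TZVP; the margin is 1.3 kcal/mol, that span's farthest reach from its median; it is the shift's spread that the margin measures: how near either level comes to the true value is another matter. On this step: -42.5 kcal/mol plus 8.8 kcal/mol gives -33.7 kcal/mol, where B3LYP-D3(BJ)/def2-TZVP gives -33.5 kcal/mol; 0.2 kcal/mol apart, inside the margin. B3LYP-D3(BJ)/def2-TZVP puts this step's reaction energy too high: on the same geometries ωB97M-V/def2-TZVP gives -45.3 kcal/mol.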